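`C[C:5]1(C)[O:7][CH:6]=[C:9]1Br>>C[C:5](C)=[C:9](Br)[CH:6]=[O:7]`

`CCC(=O)[C:9]1=[CH:6][O:7][C:5]1(C)C>>CCC(=O)[C:9]([CH:6]=[O:7])=[C:5](C)C`

Each of the two reactions drawn here, read from left to right, is a four-electron ring opening of a 2H-oxete.

The bromo member and the propanoyl member share one core. Each reactant is a four-membered ring of three carbons and one oxygen. In that ring, C5 carries two methyl groups and is bonded to O7 and C9, C6 carries one hydrogen and is bonded to O7, and C6 and C9 are joined by the double bond. The same changes are drawn in both reactions. O7-C5 breaks and the ring opens; no bond forms between atoms that were unconnected. C6-C9 drops to a single bond, while C9-C5 and O7-C6 each rise to a double bond. The group that differs stands on C9: a bromine atom in the bromo member, and in the propanoyl member a propanoyl group attached through its carbonyl carbon. C9 keeps its bonds to C5 and C6 and is a direct neighbour of C5, the carbon that loses O7. Both products are open-chain aldehydes, with C6 and O7 forming the aldehyde group on C9 and C5 keeping its two methyl groups. The bromo member's product has bromine on C9; the propanoyl member's has a ketone carbonyl there.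

The kind of energy and the medium stay the same throughout: electronic energy, in the gas phase; gaps of 1.0 kcal/mol or less are left uncalled; both levels use one set of geometries, optimised at B3LYP-D3(BJ)/def2-SVP; the zero of both barriers is the reactant at its lowest located minimum. At M06-2X/def2-TZVP the calculation gives 30.8 kcal/mol for the bromo member and 26.1 kcal/mol for the propanoyl member: the two lie 4.7 kcal/mol apart, and the propanoyl member has the lower barrier. The barriers at ωB97M-V/def2-TZVP are 28.0 kcal/mol for the bromo member and 23.5 kcal/mol for the propanoyl member; the propanoyl member's is the lower by 4.5 kcal/mol. With the change of level the bromo member's barrier moves by -2.8 kcal/mol and the propanoyl member's by -2.6 kcal/mol; taken as the propanoyl member's barrier less the bromo member's, the gap is -4.7 kcal/mol at M06-2X/def2-TZVP and -4.5 kcal/mol at ωB97M-V/def2-TZVP, a move of 0.2 kcal/mol. With 368 pairs of 264 reactions of this class counted, the sizes of the moves have these medians: 2.6 kcal/mol for a barrier, 0.2 kcal/mol for a gap; for eight of ten gaps the move is 0.4 kcal/mol or less; 296 of the pairs have a gap that is called at M06-2X/def2-TZVP: at ωB97M-V/def2-TZVP the order is kept in 288 of these, turned round in none and too close to call in 8; the count takes in this pair too. Turning to a further pair of the class, the gap at ωB97M-V/def2-TZVP is estimated as the gap at M06-2X/def2-TZVP, plus or minus 0.4 kcal/mol in eight cases of ten; a barrier by itself moves by 2.6 kcal/mol in the median, at least twice as far as a gap (0.2 kcal/mol); how true either level is lies outside these numbers. The gap of this pair moves by 0.2 kcal/mol, which lies within the 0.4 kcal/mol that covers eight cases of ten; the pair's order holds: the propanoyl member has the lower barrier at M06-2X/def2-TZVP and at ωB97M-V/def2-TZVP.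

How often such an estimate holds was counted on some computed cases of the class; for further cases it may hold less often.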